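Reactant end of the path, for my own later use: two separate molecules, every bond as drawn on the left of this line: `[N-:4]=[N+:5]=[O:8].CC(C)(C)[CH:1]=[C:3](C)C>>CC(C)(C)[C@H:1]1[O:8][N:5]=[N:4][C:3]1(C)C`. The step drawn here, read from left to right, is a 1,3-dipolar cycloaddition of nitrous oxide to an alkene.

Left side, atom by atom. `[N-:4]=[N+:5]=[O:8]` is a chain of three atoms, N4, N5 and O8, with N5 in the middle. `CC(C)(C)[CH:1]=[C:3](C)C` has its double bond between C1 and C3. C1 carries one hydrogen and the tert-butyl group. C3 carries two methyl groups and no hydrogen.

Right side: `CC(C)(C)[C@H:1]1[O:8][N:5]=[N:4][C:3]1(C)C` is a ring of five atoms, read around as C1, O8, N5, N4, C3 and back to C1. Two bonds form, O8-C1 and N4-C3. Each joins an end of the chain to one alkene carbon: O8 goes onto the carbon with the tert-butyl group, N4 onto the carbon with the two methyl groups. O8-N5 drops to a single bond. C1-C3 drops to a single bond. N4 and N5 are joined by a double bond on both sides as drawn. O8 starts bonded to N5 alone and ends bonded to N5 and C1. C3 ends up bonded to C1, N4 and two methyl carbons. C1 ends up bonded to its hydrogen, the tert-butyl group, C3 and O8. Every atom on the left turns up on the right.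

From here on come energies and bond orders. Barriers are counted from the complex of the two partners; unless something else is named they are given in electronic energy, in the gas phase, at B3LYP-D3(BJ)/def2-SVP. Also, by bond order is meant the Wiberg bond order in the IAO basis, by charge the IAO charge.

Start with the atom pairs that have to join, O8 with C1 and N4 with C3: 2% into the stretch of the path in which the bonds change, the electronic energy at B3LYP-D3(BJ)/def2-SVP in the gas phase stands at 16.1 kcal/mol above the complex of the two partners; O8-C1 is 2.47 Å long (bond order 0.05), N4-C3 is 2.45 Å long (0.06).

Where does the transition state lie?

43% of the stretch of the path in which the bonds change lies before the transition state.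

And how far have the bond changes come at that point?

Judged by how far the bond changes have come at the transition state, 39% on average (under 40% early, over 60% late), the transition state is early; the per cent of the stretch says where it lies on the way, which is another measure.

How high is it?

For this saddle point the calculation finds a barrier of 27.6 kcal/mol in electronic energy above the complex of the two partners at B3LYP-D3(BJ)/def2-SVP in the gas phase. Beside it stands a barrier of 32.0 kcal/mol in electronic energy above the complex of the two partners at ωB97M-V/def2-TZVP//B3LYP-D3(BJ)/def2-SVP in the gas phase. The path runs in one stage.

Now O8-C1 and N4-C3 once more: 99% into the stretch of the path in which the bonds change, the electronic energy at B3LYP-D3(BJ)/def2-SVP in the gas phase stands at 0.4 kcal/mol above the complex of the two partners; O8-C1 is 1.57 Å long (bond order 0.84), N4-C3 is 1.53 Å long (0.92). From the point at 99% of that stretch the energy has 5.2 kcal/mol yet to fall to the minimum at the product end of the path. The step has a reaction energy in electronic energy between the minima at the two ends of the path at B3LYP-D3(BJ)/def2-SVP in the gas phase that comes to -4.8 kcal/mol.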